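`CC(C)(C)[CH:5]=[N+:3]=[N-:9].CS[CH:6]=[CH2:4]`

Which bonds have to be made and broken, at C5, C4, N9 and C6, in `CC(C)(C)[CH:5]=[N+:3]=[N-:9].CS[CH:6]=[CH2:4]>>CS[C@@H:6]1[N:9]=[N:3][C@@H:5](C(C)(C)C)[CH2:4]1`?

As drawn, from left to right, this step is a 1,3-dipolar cycloaddition of a diazo compound to an alkene.

Two bonds have to be made, C5-C4 and N9-C6, and neither has a counterpart on the left side. Nothing is cut outright: C5-N3 drops to a single bond, and C4-C6 drops to a single bond. On the left stands the diazo compound. Its carbon C5 carries a tert-butyl group and one hydrogen and is doubly bonded to N3, which bears the formal positive charge and is doubly bonded to N9, the end nitrogen with the formal negative charge. Its partner is methyl vinyl sulfide, an alkene in which C6 carries one hydrogen and a sulfur atom, the sulfur carries a methyl group, and C4 is a methylene end. On the right stands one molecule with no formal charges and a single ring of five atoms, two nitrogens and three carbons. In this product, C4 is a methylene between C5 and C6, and N3 and N9 are joined by a double bond. The tert-butyl group stands on C5, next to N3, and the sulfur stands on C6, next to N9, with each of these two carbons drawn as a stereocentre.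

A reaction energy is the difference between the separate, relaxed molecules of the two sides; the comparison is of electronic energies in the gas phase; one set of geometries, optimised at B3LYP-D3(BJ)/def2-SVP, serves both levels. This step's reaction energy reads -29.0 kcal/mol at B3LYP/def2-SVP and -36.8 kcal/mol at B3LYP-D3(BJ)/def2-SVP; that is a shift of -7.8 kcal/mol. For this class (719 counted steps), the median shift is -7.8 kcal/mol, with eight of ten between -9.7 kcal/mol and -6.3 kcal/mol; this step is among those counted and lies inside that span. For a further step of this class, take 7.8 kcal/mol off its reaction energy at B3LYP/def2-SVP to estimate the one at B3LYP-D3(BJ)/def2-SVP, with a margin of 1.9 kcal/mol, that span's farthest reach from its median; that margin is on the change of level alone. Worked on this step, -29.0 kcal/mol less 7.8 kcal/mol makes -36.8 kcal/mol: the value at B3LYP-D3(BJ)/def2-SVP, to the tenth.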